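At the reactant end of the path stand two molecules, with every bond as drawn on the left of this equation: `CC(=O)[N-:2]/[N+:5](C)=[N:9]/C1CC1.C[CH:7]=[CH2:8]>>CC(=O)[N:2]1[N:5](C)[N:9](C2CC2)[CH2:8][C@@H:7]1C`. As drawn, from left to right, this step is a 1,3-dipolar cycloaddition of an azimine to an alkene. In `CC(=O)[N-:2]/[N+:5](C)=[N:9]/C1CC1`, three nitrogen atoms form an open chain. N2, at one end of the chain, bears the acetyl group and the formal negative charge. N5, in the middle, bears a methyl group and the formal positive charge, and a double bond joins it to N9. N9, at the other end, bears the cyclopropyl group. The alkene `C[CH:7]=[CH2:8]` has its double bond between C7, which bears a methyl group, and C8, a methylene end.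

Two bonds form, N9-C8 and N2-C7. Each of them joins an end of the nitrogen chain to a carbon atom of the alkene, and N5 takes part in neither. N9-N5 drops to a single bond, and C8-C7 drops to a single bond. The product, `CC(=O)[N:2]1[C@@H:7](C)[CH2:8][N:9](C2CC2)[N:5]1C`, holds a five-membered ring of three nitrogen atoms and two carbon atoms. As drawn there, N2, N5 and N9 each carry three single bonds, and the formal charges are gone. C8 is bonded to N9 and C7, while C7 is bonded to N2 and keeps its methyl group.

For the energies along the way, the level is B3LYP-D3(BJ)/def2-SVP in the gas phase and the energies are given in electronic energy, unless something else is named; a barrier is counted from the complex of the two partners. For the changing bonds, the bond orders are of Wiberg's kind, in the IAO basis.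

Which lengths and bond orders do N9-C8 and N2-C7 reach on the climb? 49% into the stretch of the path in which the bonds change, the electronic energy at B3LYP-D3(BJ)/def2-SVP in the gas phase stands at 14.6 kcal/mol above the complex of the two partners; N9-C8 is 2.12 Å long (bond order 0.37), N2-C7 is 2.18 Å long (0.31). Where does the transition state lie? The transition state comes at 53% of the stretch of the path in which the bonds change. How far have the bond changes come at that point? Judged by how far the bond changes have come, the transition state is early. The optimised structure there has the endo shape, with the methyl group on C7 as the reference group. How high is the barrier? The calculation gives a barrier of 14.7 kcal/mol in electronic energy above the complex of the two partners at B3LYP-D3(BJ)/def2-SVP in the gas phase. Beside it stands a barrier of 19.8 kcal/mol in electronic energy above the complex of the two partners at ωB97M-V/def2-TZVP//B3LYP-D3(BJ)/def2-SVP in the gas phase. The path has a single stage.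

Which lengths and bond orders do N9-C8 and N2-C7 show on the far side of the barrier? 99% into the stretch of the path in which the bonds change, the electronic energy at B3LYP-D3(BJ)/def2-SVP in the gas phase stands at 19.2 kcal/mol below the complex of the two partners; N9-C8 is 1.52 Å long (bond order 0.96), N2-C7 is 1.61 Å long (0.89). At 99% of that stretch the path is not yet at its end: the energy there lies 11.0 kcal/mol above the minimum at the product end of the path. The calculation gives a -30.2 kcal/mol reaction energy in electronic energy between the minima at the two ends of the path at B3LYP-D3(BJ)/def2-SVP in the gas phase.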